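`Clc1ccc([CH:7]=[N+:4]=[N-:8])cc1.C1[CH:1]=[CH:5]1`

Notes to self on what "the barrier" means for this cycloaddition. The reacting atoms form a ring of five: C7, N4 and N8 from `Clc1ccc([CH:7]=[N+:4]=[N-:8])cc1`, C1 and C5 from `C1[CH:1]=[CH:5]1`. In the first molecule C7 carries the chlorophenyl group and one hydrogen, N4 has the formal positive charge, and the terminal N8 has the negative one. In the second molecule C1 and C5 are the two doubly bonded carbons of a three-membered ring; the remaining ring atom is a methylene group that takes no part.

Reading on to the product `Clc1ccc([C@H:7]2[N:4]=[N:8][C@@H:5]3C[C@H:1]23)cc1`: C7-C1 forms and N8-C5 forms, two new bonds in the same step. C7-N4 drops to a single bond, and C1-C5 drops to a single bond as well. The formal charges on the nitrogens are gone. The small carbon ring stays closed, so the product is bicyclic, with C1-C5 as the shared edge.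

Questions to keep apart. How high does the saddle point lie? And is that height one number, or does it depend on how the energy is evaluated on fixed geometries?

Convention before any energy: unless something else is named, an energy here is an electronic energy at ωB97M-V/def2-TZVP on geometries from B3LYP-D3(BJ)/def2-SVP in the gas phase, and a barrier is counted from the separated molecules.

With that settled, the saddle point of the ring closure has a barrier of 9.5 kcal/mol in electronic energy above the separated molecules at ωB97M-V/def2-TZVP//B3LYP-D3(BJ)/def2-SVP in the gas phase.

Now the same structures with other levels put on them. Side by side: with the saddle point and the minima on both sides kept as optimised at B3LYP-D3(BJ)/def2-SVP, the barrier in electronic energy above the separated molecules in the gas phase comes to 6.3 kcal/mol at B3LYP-D3(BJ)/def2-SVP, 11.9 kcal/mol at B3LYP/6-31G(d), 8.9 kcal/mol at M06-2X/6-311+G(d,p), 7.2 kcal/mol at PBE0-D3(BJ)/def2-TZVP and 9.5 kcal/mol at ωB97M-V/def2-TZVP.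

Next, each one against the level that made the geometries, one at a time. For the first alternative, going from B3LYP-D3(BJ)/def2-SVP to B3LYP/6-31G(d)//B3LYP-D3(BJ)/def2-SVP, in electronic energy in the gas phase, raises the barrier, counted from the separated molecules, by 5.6 kcal/mol. For the second, going from B3LYP-D3(BJ)/def2-SVP to M06-2X/6-311+G(d,p)//B3LYP-D3(BJ)/def2-SVP, in electronic energy in the gas phase, raises the barrier, counted from the separated molecules, by 2.6 kcal/mol. For the third, going from B3LYP-D3(BJ)/def2-SVP to PBE0-D3(BJ)/def2-TZVP//B3LYP-D3(BJ)/def2-SVP, in electronic energy in the gas phase, moves the barrier, counted from the separated molecules, by 0.8 kcal/mol, which counts as about the same.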